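The reactant in `CC[C:7](=[O:2])[CH2:1][B:5](OC)OC>>CC[C:7]([O:2][B:5](OC)OC)=[CH2:1]` has a boron atom, B5, that carries two methoxy groups and sits on the methylene carbon C1. C1 is joined to the carbonyl carbon C7, which also bears an ethyl group and is doubly bonded to O2. On the right of the arrow, B5 stands on O2 with its two methoxy groups still in place, and C7 keeps the ethyl group and has a double bond to the methylene end C1. No atom carries a formal charge on either side. As drawn, from left to right, this step is a 1,3-shift of boron from carbon to oxygen in an alpha-boryl ketone. As drawn, B5-O2 forms and B5-C1 breaks, while C7-O2 drops to a single bond and C1-C7 rises to a double bond.

The forecaster reasoned that the boron-oxygen bond should be stronger than the boron-carbon bond. It concluded that the product should be the more stable isomer. The forecaster expected an early transition state for that reason, with the boron-carbon bond only partly stretched and the boron-oxygen bond still long. The forecaster argued that a lone pair of O2 should attack the empty orbital on B5, since boron could accept a fourth ligand and keep its existing bonds. B5-O2 was thought to change before B5-C1. The forecaster expected both changes to run in a single continuous stage with one transition state and no intermediate. The cyclic geometry and the reduced Lewis acidity of the dialkoxy boron were thought to set the height of the barrier.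

Now to the calculation. What follows is electronic energy at B3LYP-D3(BJ)/def2-SVP in the gas phase wherever nothing else is named, with each barrier counted from the minimum at the reactant end of the path. Bond orders are Wiberg bond orders in the IAO basis. Look at B5 between O2 and C1: at 2% of the stretch of the path in which the bonds change the electronic energy at B3LYP-D3(BJ)/def2-SVP in the gas phase is 11.6 kcal/mol above the minimum at the reactant end of the path, with B5-O2 at 2.23 Å (bond order 0.11), B5-C1 at 1.61 Å (0.89).

Where does the transition state lie? The transition state comes at 36% of the stretch of the path in which the bonds change. Again with B5 in view, at 36% of the stretch of the path in which the bonds change the electronic energy at B3LYP-D3(BJ)/def2-SVP in the gas phase is 28.4 kcal/mol above the minimum at the reactant end of the path, with B5-O2 at 1.59 Å (bond order 0.64), B5-C1 at 1.88 Å (0.51). The blind forecast that the transition state would be early does not hold: judged by how far the bond changes have come at the transition state, 52% on average (under 40% early, over 60% late), the transition state is central; the per cent of the stretch says where it lies on the way, which is another measure.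

How high is the climb? With the triple-zeta single points, the calculation finds a 26.3 kcal/mol barrier in electronic energy above the minimum at the reactant end of the path at ωB97M-V/def2-TZVP//B3LYP-D3(BJ)/def2-SVP in the gas phase. The path itself has a 28.4 kcal/mol barrier in electronic energy above the minimum at the reactant end of the path at B3LYP-D3(BJ)/def2-SVP in the gas phase. The blind forecast of 21.0 kcal/mol for the barrier in electronic energy above the minimum at the reactant end of the path at B3LYP-D3(BJ)/def2-SVP in the gas phase lies 7.4 kcal/mol under the calculated value.

Do B5-O2 and B5-C1 change together or one after the other? The blind forecast that B5-O2 would change before B5-C1 along the path has the numbers leaning for it: they put B5-O2 ahead, though not by enough on every measure for a firm call. B5-O2 is half changed at 31% of the stretch of the path in which the bonds change, and B5-C1 is half changed at 38% of that stretch. As for the profile, the blind forecast that the path would run in one stage holds: the path has a single stage.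

Back at B5, at 97% of the stretch of the path in which the bonds change the electronic energy at B3LYP-D3(BJ)/def2-SVP in the gas phase is 0.2 kcal/mol below the minimum at the reactant end of the path, with B5-O2 at 1.39 Å (bond order 0.97), B5-C1 at 2.77 Å (0.02). The point at 97% of that stretch is not the path's end: its energy stands 11.1 kcal/mol above the minimum at the product end of the path. The step as a whole has a reaction energy of -11.3 kcal/mol in electronic energy between the minima at the two ends of the path at B3LYP-D3(BJ)/def2-SVP in the gas phase.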